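`C/[CH:9]=[CH:1]/[CH2:3][CH2:2]/[CH:8]=[CH:7]/c1ccc(F)cc1`

Six atoms make up the ring in which the bonds change: C9, C1, C3, C2, C8 and C7, read along the chain. The step as drawn is `C/[CH:9]=[CH:1]/[CH2:3][CH2:2]/[CH:8]=[CH:7]/c1ccc(F)cc1>>C[C@@H:9]([CH:1]=[CH2:3])[C@@H:7](c1ccc(F)cc1)[CH:8]=[CH2:2]`. As drawn, from left to right, this step is a Cope rearrangement.

Read the two sides against each other. On the left, C9 carries the methyl group and is doubly bonded to C1, while C7 carries the fluorophenyl ring and is doubly bonded to C8. The two methylene carbons, C3 and C2, link those two double bonds. On the right, C9 and C7 are joined, and C1 and C8 each carry a terminal methylene group. So C9-C7 forms and C3-C2 breaks. C1-C3 and C2-C8 each rise to a double bond, and C9-C1 and C8-C7 each drop to a single bond. At the saddle point the six atoms lie roughly as in the chair form of cyclohexane.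

How high does the path climb between these two ends? Does that figure stay put when the same structures are rescored at other levels? And where does the step land relative to where it began?

The word barrier needs its terms spelled out before any number is quoted. What follows is electronic energy at ωB97M-V/def2-TZVP on geometries from B3LYP-D3(BJ)/def2-SVP in the gas phase, with each barrier counted from the reactant at its lowest located minimum, wherever nothing else is named. The calculation puts this step at a barrier that comes to 39.4 kcal/mol above the reactant at its lowest located minimum, in electronic energy at ωB97M-V/def2-TZVP//B3LYP-D3(BJ)/def2-SVP in the gas phase.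

Now keep the structures and change only the level. The barrier in electronic energy above the reactant at its lowest located minimum in the gas phase, always with the saddle point and the minima on both sides as optimised at B3LYP-D3(BJ)/def2-SVP, comes to 34.0 kcal/mol at B3LYP-D3(BJ)/def2-SVP, 38.1 kcal/mol at M06-2X/6-31G(d), 40.9 kcal/mol at ωB97X-D/def2-SVP and 39.4 kcal/mol at ωB97M-V/def2-TZVP. Take the level that supplied the geometries as the starting point for two comparisons. In the first, from B3LYP-D3(BJ)/def2-SVP to M06-2X/6-31G(d)//B3LYP-D3(BJ)/def2-SVP the barrier, counted from the reactant at its lowest located minimum, rises by 4.1 kcal/mol; both barriers are in electronic energy in the gas phase. In the second, from B3LYP-D3(BJ)/def2-SVP to ωB97X-D/def2-SVP//B3LYP-D3(BJ)/def2-SVP the barrier, counted from the reactant at its lowest located minimum, rises by 6.9 kcal/mol; both barriers are in electronic energy in the gas phase.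

That leaves the other end of the path. The step shows an 8.0 kcal/mol reaction energy between the minima at the two ends of the path, in electronic energy at B3LYP-D3(BJ)/def2-SVP in the gas phase. The step also shows a 4.9 kcal/mol reaction energy between the minima at the two ends of the path, in electronic energy at ωB97M-V/def2-TZVP//B3LYP-D3(BJ)/def2-SVP in the gas phase.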